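Bonds to make and break in `CN[C:2](C(C)[CH3:6])=[O:5]>>CN[C@@:2]1([OH:5])[C@H](C)[CH2:6]1`: C2-C6 forms, O5-H6 forms, C6-H6 breaks, and C2-O5 drops to a single bond. Its class: steps of two public data sets, computed anew, in which bonds between the same elements form, break and change their order in the same pattern.

The reactant `CN[C:2](=[O:5])C(C)[CH3:6]` is a secondary amide, one molecule with no partner. C2 is the carbonyl carbon and O5 its oxygen. C2 carries three groups: O5 by a double bond, a nitrogen and a methine carbon. The nitrogen has one methyl group and one hydrogen. The methine carbon bears a hydrogen and two methyl groups. C6 is the carbon of one of those two methyl groups, and H6 is one of its three hydrogens. As drawn, C2 and C6 are not bonded to each other: the methine carbon stands between them. H6 sits on carbon at the start and on oxygen at the end, so this is a transfer of hydrogen from C6 to O5 within one molecule. The nitrogen with its methyl group and the second methyl group on the methine carbon appear nowhere in the list of bonds that change. At the saddle point the reacting atoms C2, C6, H6 and O5 form a ring of four atoms.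

The product `CN[C@:2]1([OH:5])[CH2:6][C@H]1C` has a new ring of three carbons: C2, the methine carbon and C6. C2 now bears a hydroxyl group, made of O5 and the former H6, beside the nitrogen, and C6 is now a ring methylene. The reactant has no stereocentre; the product as drawn has two, C2 and the methine carbon.

Geometries from B3LYP-D3(BJ)/def2-SVP; on them electronic energies in the gas phase, barriers from the minimum at the reactant end of the path. -0.4 kcal/mol: by so much this step's barrier moves from B3LYP/def2-SVP, 80.6 kcal/mol, to B3LYP-D3(BJ)/def2-SVP, 80.2 kcal/mol. For that change the class's median is -0.5 kcal/mol over 95 steps computed alike; eight of ten lie between -1.4 kcal/mol and 0.0 kcal/mol; this step lies inside that span. Between B3LYP/def2-SVP and B3LYP-D3(BJ)/def2-SVP the class's median move is small, -0.5 kcal/mol: on a next step of this class computed alike it is the allowance that counts: 0.9 kcal/mol around the barrier at B3LYP/def2-SVP with the median added, as in eight of ten or more of these steps. On this step itself 80.6 kcal/mol with the median added gives 80.1 kcal/mol, 0.1 kcal/mol from the 80.2 kcal/mol at B3LYP-D3(BJ)/def2-SVP: within that allowance; taken as it is, the barrier at B3LYP/def2-SVP misses that at B3LYP-D3(BJ)/def2-SVP by 0.4 kcal/mol; this step is one of the 95 steps counted.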